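`O=CC[C:4](CC=O)=[O+:9][O-:7].CC[OH:5]`

Start with the bonds C4-O5, O7-H5 and O5-H5, the ones to be made or broken in `O=CC[C:4](CC=O)=[O+:9][O-:7].CC[OH:5]>>CC[O:5][C:4](CC=O)(CC=O)[O:9][OH:7]`. The step drawn here, read from left to right, is an addition of the O-H bond of a single water or alcohol molecule across a carbonyl oxide, computed in the gas phase. The left side holds two separate molecules. One of them, `O=CC[C:4](CC=O)=[O+:9][O-:7]`, has its reacting unit in a chain of three atoms: C4 is double-bonded to O9, which carries the formal positive charge, and O9 is singly bonded to O7, which carries the formal negative charge. C4 also bears two identical arms, each a methylene group ending in an aldehyde, and it has no hydrogen of its own. The other molecule, `CC[OH:5]`, is ethanol, with an ethyl group and H5 on O5. On the right stands one neutral molecule, `CC[O:5][C:4](CC=O)(CC=O)[O:9][OH:7]`. Two bonds are new in it. C4-O5 forms between the alcohol oxygen and the carbon of the carbonyl oxide, and O7-H5 forms at the oxygen that bore the negative charge. O5-H5 breaks, which leaves the former H5 on O7. C4-O9 drops to a single bond, and the formal charges on O9 and O7 are gone. O5 is now the oxygen of an ethoxy group on C4, and O9, O7 and H5 make up a hydroperoxy group on that same carbon. The class is one in which two molecules become one; both reaction energies are differences between the separate, relaxed molecules of the two sides, product side less reactant side; a single level serves throughout, B3LYP-D3(BJ)/def2-SVP in the gas phase, for geometries and harmonic frequencies too; each species counts as an ideal gas at 1 atm, 298.15 K; what is called the entropy term is minus the temperature times the change of entropy: plus where entropy is lost, minus where it is gained. For this step the calculation gives a reaction energy of -46.3 kcal/mol in electronic energy and of -30.3 kcal/mol in free energy: its correction is +16.0 kcal/mol. The entropy term alone comes to +13.1 kcal/mol: the product is one molecule where two moved and turned freely, and that motion is now vibration; zero-point energy and thermal enthalpy make up the other +2.9 kcal/mol of the correction. Leaving the class aside and counting all 30,148 computed steps in which two molecules become one, none larger than 28 non-hydrogen atoms, the corrections centre on a median of +18.1 kcal/mol, with four in five between +16.0 kcal/mol and +19.8 kcal/mol; for a step whose class is not counted, that gives the rule by the count of molecules: electronic reaction energy plus 18.1 kcal/mol, margin 2.1 kcal/mol. That margin comes from the classes counted, most of them cycloadditions, and does not hold for every class: many steps that join two molecules add only about 15 kcal/mol. The 124 steps counted for this class have their median correction at +15.6 kcal/mol, and four in five of the corrections lie between +13.7 kcal/mol and +16.6 kcal/mol; this step's own correction lies inside that range. With the class known, add 15.6 kcal/mol to a further step's electronic reaction energy to get the one in free energy, with a margin of 1.9 kcal/mol, and at least four in five of the counted corrections lie that near the median; the two margins come from how far the corrections scatter; the error of the level itself is in neither. This step by the count of molecules: -28.2 kcal/mol, against -30.3 kcal/mol from the calculation, a gap of 2.1 kcal/mol, inside the count's margin of 2.1 kcal/mol. By the class's rule the estimate is -46.3 kcal/mol plus 15.6 kcal/mol, or -30.7 kcal/mol: a gap of 0.4 kcal/mol to the computed -30.3 kcal/mol, inside that rule's margin of 1.9 kcal/mol; of the two the class's rule lands nearer.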